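`[BH3-:9][NH3+:6].Fc1c(F)c(F)c(C[CH:3]=[O:7])c(F)c1F`

H6-N6 breaks and H6-O7 forms, so H6 moves from nitrogen to oxygen. B9-H9 breaks and H9-C3 forms, so H9 moves from boron to carbon. C3-O7 drops to a single bond in the same step. All of this is one step as drawn, with one molecule handing over both hydrogens and the other taking both.

Note the partners. The hydrogens come from ammonia borane, `[BH3-][NH3+]`, labelled `[BH3-:9][NH3+:6]`. As drawn, B9 and N6 are directly bonded, B9 with the formal minus charge and N6 with the formal plus. B9 holds H9 and two unnamed hydrogens; N6 holds H6 and two unnamed hydrogens. Those unlabelled ones stay put.

The hydrogens go to an aldehyde, `O=CCc1c(F)c(F)c(F)c(F)c1F`, labelled `Fc1c(F)c(F)c(C[CH:3]=[O:7])c(F)c1F`. C3 is the carbonyl carbon, double-bonded to O7. It carries one hydrogen of its own and a methylene group. That methylene joins C3 to a benzene ring, and each of the five remaining ring carbons bears a fluorine, which makes it a pentafluorophenyl group. Neither C3 nor the methylene carries any fluorine itself.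

Products, then. The aldehyde ends up as the primary alcohol `OCCc1c(F)c(F)c(F)c(F)c1F`, labelled `Fc1c(F)c(F)c(C[CH2:3][OH:7])c(F)c1F`. C3 is now the carbinol carbon and O7 the hydroxyl oxygen. The methylene still stands between C3 and the ring, and the pentafluorophenyl group is untouched, all five fluorines in their old places. The borane ends up as aminoborane, `BN`, labelled `[BH2:9][NH2:6]`: B9 and N6 are still joined, each with two hydrogens, and the formal charges are gone.

A card of this reaction's class is counted over 43 reactions that we have computed ourselves, each with a path that joins its two ends; each is, as drawn, a transfer of two hydrogens from an amine borane to a carbonyl group; all of them pair ammonia borane or an amine borane with an aliphatic aldehyde. The level is ωB97M-V/def2-TZVP//B3LYP-D3(BJ)/def2-SVP in the gas phase, the energies are electronic, and a barrier counts from the separated molecules. Eight of ten barriers of the card lie between 0.8 kcal/mol and 5.4 kcal/mol; the median is 2.9 kcal/mol. Tried on its own members, each left out in turn, the median of the others misses the calculated barrier by 1.8 kcal/mol on the mean; 65% of these estimates lie within two kcal/mol. The card's estimate for this reaction, made without it, comes to 2.9 kcal/mol. Its calculated barrier is 4.1 kcal/mol. This barrier lies inside the span in which eight of ten of the card's barriers lie. The estimate is 1.2 kcal/mol too low; this miss is smaller than the card's mean error, 1.8 kcal/mol. At the saddle point, H6-O7 measures 1.33 Å to 1.41 Å in eight of ten of the card's reactions, 1.38 Å by the card's estimate and 1.38 Å in the calculation; H9-C3 measures 1.36 Å to 1.42 Å in eight of ten of the card's reactions, 1.39 Å by the card's estimate and 1.42 Å in the calculation; H6-N6 measures 1.13 Å to 1.16 Å in eight of ten of the card's reactions, 1.14 Å by the card's estimate and 1.14 Å in the calculation; B9-H9 measures 1.35 Å to 1.38 Å in eight of ten of the card's reactions, 1.37 Å by the card's estimate and 1.36 Å in the calculation. Judged by how far the bond changes have come, the transition state is early.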